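Notes to self, reading the groups off the reacting atoms in the drawing: `CO[CH:7]=[C:6]=O.CC(C)[C:9](C)=[C:5]=O>>CO[C@H:7]1[C:6](=O)[C@:9](C)(C(C)C)[C:5]1=O`. The step drawn here, read from left to right, is a [2+2] cycloaddition of two ketenes to a cyclobutane-1,3-dione. On the left stand two separate ketenes, each a carbon, a carbon and an oxygen joined by two adjacent double bonds. In the first ketene the methoxy group sits on C7, which also carries a hydrogen, and C7 is double-bonded to C6, the carbonyl carbon of that molecule. The second ketene has no hydrogen at its substituted end: a methyl group and an isopropyl group sit on C9, and C9 is double-bonded to C5, the carbonyl carbon of that partner. On the right stands one molecule, built on a four-membered carbon ring. Two bonds form, and each joins the substituted end of one ketene to the carbonyl carbon of the other: C7-C5 forms, and C6-C9 forms. In the same step C7-C6 drops to a single bond, and C9-C5 drops to a single bond. The ring alternates between substituted carbons and ketone carbons. C9 is a quaternary carbon in the product. Both C7 and C9 are stereocentres on the product side, each drawn with a defined configuration.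

Throughout this class two molecules become one; energies, geometries and harmonic frequencies alike come from B3LYP-D3(BJ)/def2-SVP, gas phase; both reaction energies are differences between the separate, relaxed molecules of the two sides, product side less reactant side; 298.15 K, every species an ideal gas at 1 atm. The correction of this step is +17.2 kcal/mol: its reaction energy is -36.5 kcal/mol in electronic energy and -19.3 kcal/mol in free energy. +14.7 kcal/mol is the entropy term by itself: two freely moving molecules have become one, which trades translation and rotation for vibration; the rest of the correction, +2.5 kcal/mol, is zero-point energy and thermal enthalpy. Leaving the class aside and counting all 22,021 computed steps in which two molecules become one, none larger than 28 non-hydrogen atoms, the corrections centre on a median of +18.1 kcal/mol, with four in five between +16.1 kcal/mol and +19.7 kcal/mol; for a step whose class is not counted, that gives: electronic reaction energy plus 18.1 kcal/mol, margin 2.0 kcal/mol. That margin comes from the classes counted, most of them cycloadditions, and does not hold for every class: many steps that join two molecules add only about 15 kcal/mol. Set apart as this class, 52 counted steps show a median correction of +16.6 kcal/mol, with +15.8 kcal/mol to +17.3 kcal/mol for four in five; this step lies inside that range. The finer rule puts the reaction energy in free energy of a further step of the class at its electronic reaction energy plus 16.6 kcal/mol, margin 0.8 kcal/mol (how far that range reaches from its median); neither margin says how accurate a reaction energy is at this level: each measures the spread of the correction. On this step the coarser rule gives -18.4 kcal/mol against -19.3 kcal/mol computed: 0.9 kcal/mol apart, inside the coarser rule's margin of 2.0 kcal/mol. With the class known, -36.5 kcal/mol plus 16.6 kcal/mol comes to -19.9 kcal/mol, which leaves 0.6 kcal/mol to the computed -19.3 kcal/mol, inside the class's margin of 0.8 kcal/mol; of the two the class's rule lands nearer.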